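Let us start with what the forecaster had in hand, and what it lacked. It had the drawn structures, the list of bonds that change, and the question. It had no energy, no length and no bond order from any calculation. You are in the same position for the next few minutes, so look at the drawing with me.

The reactant is `C[CH2:7][C:9](C)(CN[CH:5]=[O:8])[OH:1]` and the product is `C[CH2:7][CH:5](NC[C:9](C)=[O:1])[OH:8]`. What has to happen? The hydroxyl hydrogen H1 sits on O1, and O1 sits on the carbinol carbon C9. That same C9 carries the ethyl group through C7. At the other end of the chain you find the formyl carbon C5 with its oxygen O8. In the product, the former H1 stands on O8 and C7 stands on C5. The bond C5-C7 forms and O8-H1 forms, while C7-C9 breaks and O1-H1 breaks. C9-O1 rises to a double bond, and C5-O8 drops to a single bond. Count the reacting atoms round: O1, C9, C7, C5, O8, H1. They make a ring of six atoms at the transition state.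

How did the forecaster reason from there? The forecaster pictured a cyclic group transfer in which an alkyl carbon migrates where a hydrogen usually would. It reasoned that a saturated carbon is a poor bridge between two centres, so the two partial bonds to C7 should be long and weak. It expected the old bond to C9 to be largely given up before the new bond to C5 is well made. The forecaster thought that the nitrogen next to C5 would make the formyl carbon a less willing receiver of the ethyl group. The forecaster concluded that the barrier should lie well above ordinary values for pericyclic steps or proton transfers. On the position of the saddle point, the forecaster argued that an alcohol and an amide carbonyl are traded for a ketone and a hemiaminal, and that this trade should roughly balance. It therefore expected a transition state near the middle of the path. Of the two partial carbon-carbon bonds, it guessed that the breaking one would be somewhat shorter than the forming one.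

Now to the computed geometry. You begin with the new carbon-carbon bond, which ends at a C5-C7 distance of 1.53 Å at the product end of the path. The optimised saddle point has a C5-C7 distance of 2.12 Å at the transition state. The forecast of 2.20 Å for C5-C7 came out 0.08 Å too long, which counts as a hit.

What about the bond that is given up? It starts from a C7-C9 distance of 1.54 Å at the reactant end of the path, and at the saddle point the calculation finds a C7-C9 distance of 2.26 Å at the transition state. For this second length, the forecast of 2.15 Å for C7-C9 came out 0.11 Å too short, which counts as a hit. But the guess that the breaking bond would be shorter than the forming one did not hold: it is the longer of the two.

And the proton? Between the two oxygens you find an O1-H1 distance of 1.12 Å and an O8-H1 distance of 1.29 Å. The motion across the saddle point has a single imaginary frequency of 968i cm-1. Within that mode, O8-H1 makes up 54% of the stretching of the four forming and breaking bonds in the imaginary mode, and O1-H1 makes up 39% of the stretching of the four forming and breaking bonds in the imaginary mode.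

How far has each bond come? A convention is needed here: by bond order is meant the Wiberg bond order in the IAO basis, by charge the IAO charge, at B3LYP-D3(BJ)/def2-SVP. With that settled, C5-C7 stands at 44% of its change in bond order at the transition state, and C7-C9 stands at 61% of its change in bond order. For the two bonds to hydrogen, O1-H1 stands at 39% of its change in bond order, and O8-H1 stands at 37% of its change in bond order. On average the four forming and breaking bonds stand at 45% of their change in bond order. Where on the path does that place the saddle point? The blind forecast that the transition state would be central holds: the transition state is central.

The energy is what remains, and it needs a convention of its own: the level is ωB97M-V/def2-TZVP//B3LYP-D3(BJ)/def2-SVP in the gas phase and the energies are given in electronic energy, unless something else is named; a barrier is counted from the minimum at the reactant end of the path. The products come out with a reaction energy in electronic energy between the minima at the two ends of the path at ωB97M-V/def2-TZVP//B3LYP-D3(BJ)/def2-SVP in the gas phase that comes to 13.7 kcal/mol. At this level, the reaction is more uphill than the rough balance that the forecaster expected. How high is the climb? The calculation gives a barrier of 87.5 kcal/mol in electronic energy above the minimum at the reactant end of the path at ωB97M-V/def2-TZVP//B3LYP-D3(BJ)/def2-SVP in the gas phase. On that height, the blind forecast of 52.0 kcal/mol for the barrier in electronic energy above the minimum at the reactant end of the path at ωB97M-V/def2-TZVP//B3LYP-D3(BJ)/def2-SVP in the gas phase came out 35.5 kcal/mol too low.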